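Two bonds have to be made in `C1CC1[N+:5](=[CH2:4])[O-:1].[CH2:6]=[S:8]>>C1CC1[N:5]1[CH2:4][S:8][CH2:6][O:1]1`: C4-S8, from the nitrone carbon to the sulfur, and O1-C6, from the nitrone oxygen to the thiocarbonyl carbon. As drawn, from left to right, this step is a 1,3-dipolar cycloaddition of a nitrone to a thiocarbonyl group. Of the drawn double bonds, C4-N5 drops to a single bond and S8-C6 drops to a single bond. The left side holds two separate molecules. The nitrone `[CH2:4]=[N+:5]([O-:1])C1CC1` carries a cyclopropyl group on N5, which bears the positive formal charge, while O1 bears the negative one, and C4 is a methylene end with only hydrogens on it. The partner `[CH2:6]=[S:8]` is thioformaldehyde: C6 is a methylene end too, and S8 carries nothing beyond its double bond. The right side holds one molecule, `[CH2:6]1[O:1][N:5](C2CC2)[CH2:4][S:8]1`, a five-membered ring made of O1, N5, C4, S8 and C6, with the cyclopropyl group on N5 as its one substituent. Both formal charges of the nitrone are gone on the product side, and S8 now has two single bonds to carbon. A reaction energy here is the product side's energy less the reactant side's, taken between the separate, relaxed molecules of the two sides; geometries, harmonic frequencies and energies are all computed at B3LYP-D3(BJ)/def2-SVP in the gas phase; in this class two molecules become one. The electronic reaction energy of this step, -32.7 kcal/mol, becomes -28.3 kcal/mol with zero-point energy: the correction amounts to +4.4 kcal/mol. The correction is a change in zero-point energy, the energy that every vibration keeps even at absolute zero: where two molecules join, part of their translation and rotation turns into new vibrations, which add to the product side's zero-point energy. Whatever the class, over 22,029 computed steps in which two molecules become one, the largest with 28 non-hydrogen atoms, +4.5 kcal/mol is the median correction, and from +3.4 kcal/mol to +5.6 kcal/mol lie four in five; where no class is known, add 4.5 kcal/mol to the electronic reaction energy and keep a margin of 1.1 kcal/mol. That count is mostly of cycloadditions, though, and a whole class of any kind can lie outside its margin. The 40 steps counted for this class have their median correction at +3.5 kcal/mol, and four in five of the corrections lie between +2.9 kcal/mol and +4.0 kcal/mol; the step told here stands over that range. The class's rule gives a further step's reaction energy with zero-point energy as its electronic reaction energy plus 3.5 kcal/mol, give or take 0.6 kcal/mol, that range's farthest reach from its median; a margin here is on the correction alone, not on the reaction energy's own accuracy. This step by the coarser rule: -28.2 kcal/mol, against -28.3 kcal/mol from the calculation, a gap of 0.1 kcal/mol, inside that rule's margin of 1.1 kcal/mol. By the class's rule the estimate is -32.7 kcal/mol plus 3.5 kcal/mol, or -29.2 kcal/mol: a gap of 0.9 kcal/mol to the computed -28.3 kcal/mol, outside that rule's margin of 0.6 kcal/mol; here the coarser rule comes nearer.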